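Look at the two reacting atoms in `c1cc2ccccc2c(OC[C@@H](O)C[N:6](C(C)C)C)c1.[Br:3][CH2:8]C=C>>C=C[CH2:8][N@@+:6](C)(C[C@H](O)COc1cccc2ccccc12)C(C)C.[Br-:3]`. N6 carries a methyl group, an isopropyl group and a three-carbon chain with a hydroxyl group on its middle carbon, and an ether oxygen joins that chain to a naphthalene ring. C8 is a methylene carbon that bears Br3 and a vinyl group. In the product N6 carries four carbon groups and a formal positive charge, and Br3 stands alone as bromide. N6-C8 is the new bond, and C8-Br3 breaks.

The drawing shows an SN2 attack on an alkyl halide by a tertiary amine.

How high is the barrier for this step? Is that height one number, or does it shift with the kind of energy and with the place where the count begins?

For the figures here, barriers start from the separated molecules, in gas-phase electronic energy, if nothing else is said. The neural network potential OrbMol v2 supplied both geometries and energies. This step has a barrier that comes to 21.7 kcal/mol above the separated molecules, in electronic energy. One initial conformer underlies the barrier.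

Now the kind of energy. The free energy used here handles soft vibrations after Grimme: each vibration's entropy lies between that of a harmonic oscillator and that of a free rotor, the softer the vibration the closer to the rotor, while zero-point energy and enthalpy stay harmonic. Free energy (low modes after Grimme, at 298 K and 1 atm) in place of electronic energy lifts the barrier counted from the isolated molecules by 15.4 kcal/mol. The step now shows a barrier that comes to 37.1 kcal/mol above the separated molecules, in free energy.

And from where is the barrier counted? From the complex of the two partners the electronic barrier is 7.2 kcal/mol higher than from the separated molecules. The step then carries a barrier that comes to 28.9 kcal/mol above the two partners' complex, in electronic energy. Free energy on that count gives a barrier that comes to 30.3 kcal/mol above the complex of both partners, in free energy. The potential approximates ωB97M-V with def2-TZVPD.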